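Notes to self on one cycloaddition, so I can come back to how the forecast went. The forecaster could see the drawn structures, the bonds that change, the level, the medium and what was being asked. It could see no number from the calculation: no energy, no length, no bond order.

The step as drawn is `CCC/[CH:2]=[S+:9]/[O-:1].C[C:4]#[C:7]Br>>CCC[C@@H:2]1[S:9][O:1][C:4](C)=[C:7]1Br`.

As drawn, from left to right, this step is a 1,3-dipolar cycloaddition of a sulfine (a thiocarbonyl oxide) to an alkyne.

Partner A is `CCC/[CH:2]=[S+:9]/[O-:1]`, which bears O1, C2 and S9, and partner B is `C[C:4]#[C:7]Br`, which bears C4 and C7.

Reading the drawing: C2 carries the propyl chain and a double bond to S9, and S9 bears O1. S9 has a formal positive charge and O1 a formal negative one. In the other molecule a triple bond joins C4 and C7, with the methyl group on C4 and the bromine on C7. Two bonds form, C2-C7 and O1-C4. C2-S9 drops to a single bond. The product ring is five-membered and runs through C2, S9, O1, C4 and C7, with a double bond between C4 and C7.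

Now the forecaster's line of thought. The forecaster reasoned that C2 would carry the bulk of the nucleophilic character. The forecaster expected the bromine on C7 to help accept charge at the carbon under attack. It concluded that C2-C7 would be the leading event and the shorter forming bond. The forecaster judged that the oxygen end would be a weaker nucleophile toward a carbon bearing a methyl group. It expected O1-C4 to sit noticeably longer at the transition state.

For the barrier, the forecaster reasoned that the alkyne would have to bend and that the sulfine would be a modestly reactive dipole. The forecaster expected ring formation and loss of the triple bond to pull the transition state toward the reactant side. The forecaster thought the bending of the alkyne and the advanced carbon-carbon bond would keep it roughly midway, so it concluded that the transition state would be central.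

On to the calculation. The path runs in one stage, and the saddle point has a single imaginary frequency of 392i cm-1.

Start with the carbon end of the new ring, where the optimised structure has C2-C7 at 2.28 Å at the transition state. The forecast of 2.20 Å for C2-C7 came out 0.08 Å too short, which counts as a hit.

At the oxygen end the same structure has O1-C4 at 2.21 Å. The forecast of 2.45 Å for O1-C4 came out 0.24 Å too long. The guess that C2-C7 would be the shorter forming bond does not hold: O1-C4 is the shorter one.

For comparison, the closed ring has C2-C7 at 1.51 Å at the product end of the path and O1-C4 at 1.36 Å. The motion across the saddle point is worth writing down too. C2-C7 makes up 64% of the stretching of the two forming bonds in the imaginary mode, and O1-C4 makes up 36% of the stretching of the two forming bonds in the imaginary mode.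

Energies come next. What follows is electronic energy at ωB97M-V/def2-TZVP on geometries from B3LYP-D3(BJ)/def2-SVP in the gas phase wherever nothing else is named, with each barrier counted from the separated molecules. Closing the ring comes with a reaction energy in electronic energy between the separate, relaxed molecules of the two sides at ωB97M-V/def2-TZVP//B3LYP-D3(BJ)/def2-SVP in the gas phase that comes to -59.1 kcal/mol.

Before the height of the climb, the orbitals of the two molecules. The gap from the HOMO of partner B to the LUMO of partner A at B3LYP-D3(BJ)/def2-SVP, 5.0 eV, is smaller than the gap from the HOMO of partner A to the LUMO of partner B at B3LYP-D3(BJ)/def2-SVP, 6.9 eV.

Then the price of deforming the two molecules. The 10.9 kcal/mol of electronic energy to distort partner A, the 13.2 kcal/mol of electronic energy to distort partner B and the electronic interaction energy of -14.4 kcal/mol between them add up to the barrier of 9.7 kcal/mol in electronic energy above the separated molecules at B3LYP-D3(BJ)/def2-SVP in the gas phase.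

Now the height of the barrier itself. On the geometries optimised at B3LYP-D3(BJ)/def2-SVP, the saddle point's and those of the minima on both sides, the barrier in electronic energy above the separated molecules in the gas phase comes to 9.7 kcal/mol at B3LYP-D3(BJ)/def2-SVP, 9.7 kcal/mol at B3LYP-D3(BJ)/6-31G(d), 10.0 kcal/mol at PBE0-D3(BJ)/def2-SVP, 15.6 kcal/mol at ωB97X-D/def2-SVP and 19.9 kcal/mol at ωB97M-V/def2-TZVP. The blind forecast of 19.0 kcal/mol for the barrier in electronic energy above the separated molecules at ωB97M-V/def2-TZVP//B3LYP-D3(BJ)/def2-SVP in the gas phase came out 0.9 kcal/mol too low, which counts as a hit.

What remains is the electronic picture of the saddle point, and for that, charges are IAO charges and bond orders are Wiberg bond orders in the IAO basis, at B3LYP-D3(BJ)/def2-SVP. The oxygen end shows a charge of -0.80 e on O1 at the reactant end of the path and a charge of -0.72 e on O1 at the transition state. The carbon end shows a charge of -0.35 e on C2 at the reactant end of the path and a charge of -0.26 e on C2 at the transition state. Counted molecule by molecule, the saddle point has a net charge of 0.00 e on partner A at the transition state and a net charge of 0.00 e on partner B at the transition state.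

The new bonds appear as a C2-C7 bond order of 0.31 at the transition state and an O1-C4 bond order of 0.26. The bonds already there stand at a C2-S9 bond order of 1.36, a C7-C4 bond order of 2.42 and an S9-O1 bond order of 1.16.

How far have the new bonds come? C2-C7 has covered 31% of the way to its product bond order, and O1-C4 has covered 24% of the way to its product bond order. The two forming bonds have made 27% of their change in bond order on average, with a synchronicity of 0.88 at the transition state.

That leaves the place of the saddle point along the path: the blind forecast that the transition state would be central does not hold: the transition state is early.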